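`N#Cc1ccc(C[CH2:6][C:9](=O)[CH:3]=[N+:8]=[N-:5])cc1`

C6-C3 has to form, C6-C9 has to break and C3-N8 has to break in the step as drawn: `N#Cc1ccc(C[CH2:6][C:9](=O)[CH:3]=[N+:8]=[N-:5])cc1>>N#Cc1ccc(C[CH2:6][CH:3]=[C:9]=O)cc1.[N:8]#[N:5]`. As drawn, from left to right, this step is a Wolff rearrangement. On the left stands a single molecule, a diazo ketone. A benzene ring carries a cyano group and, at the opposite ring position, a chain of two methylene groups. The outer methylene of that chain is C6, which carries two hydrogens. C6 is bonded to the carbonyl carbon C9, and C9 is bonded to C3, a carbon with one hydrogen. C3 is bonded to N8, the middle nitrogen of the diazo group, drawn with a positive formal charge. The terminal nitrogen N5 is drawn with a negative formal charge. On the right stand two molecules. One is a ketene: the chain runs from C6 straight to C3, and C9 stands at the end of it with its oxygen. The other is dinitrogen, made of N8 and N5, with no formal charge. C6 passes from C9 to C3, and the two nitrogens part from the carbon chain. C9-C3 rises to a double bond. N8-N5, drawn double on the left, is drawn triple on the right. By reaction energy is meant the difference between the separate, relaxed molecules of the two sides; the geometries come from B3LYP-D3(BJ)/def2-SVP and stay the same at both levels; the comparison is of electronic energies in the gas phase. The reaction energy of this step is -22.7 kcal/mol at B3LYP/def2-SVP, -20.5 kcal/mol at B3LYP-D3(BJ)/def2-SVP: a shift of +2.2 kcal/mol. In this class, with 110 steps counted, the shift has a median of +3.0 kcal/mol, eight of ten from +2.1 kcal/mol to +3.8 kcal/mol; this step is among those counted and lies inside that span. As to a further step of the class, add 3.0 kcal/mol to its reaction energy at B3LYP/def2-SVP to estimate the one at B3LYP-D3(BJ)/def2-SVP, usually to within 0.9 kcal/mol, as far as that span reaches from the median; that margin is on the change of level alone. Applied to this step, the rule turns -22.7 kcal/mol into -19.7 kcal/mol (plus 3.0 kcal/mol), where B3LYP-D3(BJ)/def2-SVP gives -20.5 kcal/mol, a gap of 0.8 kcal/mol, inside the margin.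

How often such an estimate holds was counted on some computed cases of the class; for further cases it may hold less often.

B3LYP-D3(BJ)/def2-SVP puts this step's reaction energy too high: on the same geometries ωB97M-V/def2-TZVP gives -31.6 kcal/mol.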